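What does each side of this step carry at its reacting atoms, and which bonds are new and which are gone in `COc1ccccc1[C:1](=[O:4])[Si:6](C)(C)C>>COc1ccccc1[C:1][O:4][Si:6](C)(C)C`? As drawn, from left to right, this step is a 1,2-shift of silicon from carbon to oxygen in an acylsilane.

The reactant is `COc1ccccc1[C:1](=[O:4])[Si:6](C)(C)C`, and neither it nor the product carries a formal charge. C1 is a carbonyl carbon: it is double-bonded to O4 and has two further neighbours, a carbon of a benzene ring and Si6. Si6 bears three methyl groups, and together with them it forms a trimethylsilyl group. O4 has C1 as its one neighbour. The benzene ring carries a methoxy group on the carbon next to the ring carbon that holds C1, in the ortho position.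

The product is `COc1ccccc1[C:1][O:4][Si:6](C)(C)C`, a carbene. C1 has two neighbours here, the same ring carbon and O4, and it bears no hydrogen. O4 now has two neighbours, C1 and Si6, and the trimethylsilyl group stands on this oxygen. Read from the two drawings, Si6-O4 is the new bond and Si6-C1 is lost, as Si6 passes from C1 to O4. C1-O4 drops to a single bond.

All energies are electronic energies in the gas phase; each reaction energy is taken between the reactant and the product, each at its lowest located minimum; one set of geometries, optimised at B3LYP-D3(BJ)/def2-SVP, serves both levels. For this step the calculation gives a reaction energy of 30.0 kcal/mol at B3LYP-D3(BJ)/def2-SVP and of 24.6 kcal/mol at ωB97M-V/def2-TZVP: a shift of -5.4 kcal/mol. In this class, with 105 steps counted, the median shift is -6.6 kcal/mol, with eight of ten between -6.9 kcal/mol and -6.3 kcal/mol; this step, one of those counted, lies over that span. For a further step in this class, the estimate of the reaction energy at ωB97M-V/def2-TZVP is the value at B3LYP-D3(BJ)/def2-SVP less 6.6 kcal/mol, give or take 0.3 kcal/mol, as far as that span reaches from the median; such a margin covers the move from one level to the other and says nothing of the error left at the second. Applied to this step, the rule turns 30.0 kcal/mol into 23.4 kcal/mol (less 6.6 kcal/mol); the calculation at ωB97M-V/def2-TZVP has 24.6 kcal/mol, a gap of 1.2 kcal/mol, outside the margin.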